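`Fc1ccc([N:3]=[N+:5]=[N-:9])cc1.N#CC[CH:8]=[CH2:2]`

The one position that changes in this series is the group on N3 of the azide. Four groups are tried there: 4-fluorophenyl, 2-chlorophenyl, 3-fluorophenyl and trimethylsilyl. The partner is the same each time, `[CH2:2]=[CH:8]CC#N`, a terminal alkene with a cyanomethyl group on C8 and a methylene carbon, C2, at its end. Drawn out for the 4-fluorophenyl member, the reaction is `Fc1ccc([N:3]=[N+:5]=[N-:9])cc1.N#CC[CH:8]=[CH2:2]>>N#CC[C@H:8]1[N:3](c2ccc(F)cc2)[N:5]=[N:9][CH2:2]1`.

All four members do the same job on the page. N3 bonds to C8, N9 bonds to C2, and those are the two bonds that form. C8-C2 drops to a single bond, and N3-N5 drops to a single bond too. The drawn product holds a five-membered ring of N3, N5, N9, C2 and C8. In every member the reacting atoms form a ring of five atoms at the transition state.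

What differs sits directly on N3, the nitrogen that bonds to C8. The four azides are `[N-:9]=[N+:5]=[N:3]c1ccccc1Cl`, `[N-:9]=[N+:5]=[N:3]c1cccc(F)c1`, `[N-:9]=[N+:5]=[N:3]c1ccc(F)cc1` and `C[Si](C)(C)[N:3]=[N+:5]=[N-:9]`. Three of them put a ring carbon on N3 and carry one halogen on that ring. In the 2-chlorophenyl member the chlorine stands on the ring carbon next door to the one bonded to N3. In the 3-fluorophenyl member the fluorine stands two places round from that carbon, and in the 4-fluorophenyl member it stands straight across the ring. The trimethylsilyl member has no ring on N3: that nitrogen is bonded to a silicon carrying three methyl groups. Sorted by the atom on N3, that makes three members with carbon there and one with silicon.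

What does this change do to the height of the barrier, and what else moves along with it? What follows is electronic energy at ωB97M-V/def2-TZVP on geometries from B3LYP-D3(BJ)/def2-SVP in the gas phase, with each barrier counted from the separated molecules, wherever nothing else is named. Among the ring-bearing members, the barrier in electronic energy above the separated molecules at ωB97M-V/def2-TZVP//B3LYP-D3(BJ)/def2-SVP in the gas phase for the 4-fluorophenyl member, 18.0 kcal/mol, and that for the 2-chlorophenyl member, 17.1 kcal/mol, are about the same. Beside that pair, the barrier in electronic energy above the separated molecules at ωB97M-V/def2-TZVP//B3LYP-D3(BJ)/def2-SVP in the gas phase for the 3-fluorophenyl member, 18.3 kcal/mol, is lower than that for the trimethylsilyl member, 20.7 kcal/mol. Across all four, the calculation gives a range of 3.6 kcal/mol between the lowest and the highest value of the barrier in electronic energy above the separated molecules at ωB97M-V/def2-TZVP//B3LYP-D3(BJ)/def2-SVP in the gas phase in the series.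

Next comes the transition state itself. The charges are IAO charges and the bond orders are of Wiberg's kind, in the IAO basis, at B3LYP-D3(BJ)/def2-SVP. How long is N3-C8 in each member? In rising order of the length of N3-C8 at the transition state: the trimethylsilyl member, 2.10 Å; the 2-chlorophenyl member, 2.15 Å, and the 3-fluorophenyl member, 2.17 Å, and the 4-fluorophenyl member, 2.17 Å, about the same. How do the two new bonds stand beside each other? Set side by side, N9-C2 at the transition state of the trimethylsilyl member, 2.06 Å, is shorter than N3-C8, 2.10 Å, and N3-C8 at the transition state of the 2-chlorophenyl member, 2.15 Å, is longer than N9-C2, 2.06 Å.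

Where on the path does each saddle point sit? The transition state of the 2-chlorophenyl member is early, and the transition state of the 3-fluorophenyl member is early. Likewise, the transition state of the 4-fluorophenyl member is early, while the transition state of the trimethylsilyl member is central.

The charges on the two reacting ends of the azide come next. In rising order of the charge on N3 at the transition state: the trimethylsilyl member, -0.44 e; the 4-fluorophenyl member, -0.20 e, and the 2-chlorophenyl member, -0.19 e, and the 3-fluorophenyl member, -0.19 e, about the same. On the other end, in rising order of the charge on N9 at the transition state: the trimethylsilyl member, -0.19 e; the 2-chlorophenyl member, -0.13 e, and the 3-fluorophenyl member, -0.13 e, and the 4-fluorophenyl member, -0.13 e, about the same. On the alkene side, the 4-fluorophenyl member has C8 with a charge of -0.09 e at the transition state of the 4-fluorophenyl member and C2 with a charge of -0.29 e. The trimethylsilyl member has C8 with a charge of -0.09 e at the transition state of the trimethylsilyl member and C2 with a charge of -0.29 e.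

The last quantity to read is the energy of the whole reaction, from the separate starting molecules to the finished ring. In rising order of the reaction energy in electronic energy between the separate, relaxed molecules of the two sides at ωB97M-V/def2-TZVP//B3LYP-D3(BJ)/def2-SVP in the gas phase: the 2-chlorophenyl member, -33.3 kcal/mol; the 3-fluorophenyl member, -30.9 kcal/mol, and the 4-fluorophenyl member, -30.4 kcal/mol, about the same; the trimethylsilyl member, -25.1 kcal/mol. Does the reaction energy go along with the barrier here? Among the four members, in every pair that differs in both, the lower barrier in electronic energy above the separated molecules at ωB97M-V/def2-TZVP//B3LYP-D3(BJ)/def2-SVP in the gas phase goes with the lower reaction energy between the separate, relaxed molecules of the two sides.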